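A: Begin with the ring in which the bonds change. At the saddle point the reacting carbons form a four-membered ring, and the forming bond also closes a ring of three atoms through the nitrogen. The step is `C[c:5]1[cH:4][c:7](C)[nH][c:1]1O>>C[C:5]1=[CH:4][C:7]2(C)N[C:1]12O`.

B: Read me the reactant before anything moves.

A: `C[c:5]1[cH:4][c:7](C)[nH][c:1]1O` is a five-membered ring holding one nitrogen. C1 carries the hydroxyl group and is bonded to the nitrogen and to C5. C5 carries a methyl group and is bonded to C4, the one ring carbon with a hydrogen. C4 is bonded to C7, which carries the other methyl group and is bonded to the nitrogen.

B: So C1 and C7 both flank the nitrogen and have no bond between them.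

A: Yes. C1-C7 forms across the ring. That gives `C[C:5]1=[CH:4][C:7]2(C)N[C:1]12O`, a bicycle in which C1, C7 and the nitrogen make a three-membered ring and C1, C5, C4 and C7 make a four-membered one.

B: And the remaining double bond?

A: In the product as drawn it lies between C5 and C4. C1 and C7 now have four single bonds each.

B: Where do the geometries come from?

A: The saddle point and the minima on both sides were optimised at B3LYP-D3(BJ)/def2-SVP; every other level is a single point on those geometries.

B: Then two questions stand open. How high is the barrier at each level? By how much does it move when the level changes?

A: The convention comes before any energy: what follows is electronic energy at B3LYP-D3(BJ)/def2-SVP in the gas phase wherever nothing else is named, with each barrier counted from the minimum at the reactant end of the path.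

B: Go through the levels in the order of their names.

A: For the closure, the barrier in electronic energy above the minimum at the reactant end of the path in the gas phase, always with the saddle point and the minima on both sides as optimised at B3LYP-D3(BJ)/def2-SVP, comes to 98.5 kcal/mol at B3LYP-D3(BJ)/def2-SVP, 98.5 kcal/mol at B3LYP/def2-SVP, 97.4 kcal/mol at M06-2X/def2-TZVP and 96.3 kcal/mol at ωB97M-V/def2-TZVP.

B: Now the reaction energies, in the same order.

A: At the geometry's own level the calculation gives a 76.3 kcal/mol reaction energy in electronic energy between the minima at the two ends of the path at B3LYP-D3(BJ)/def2-SVP in the gas phase. With the dispersion term left out it gives a 75.9 kcal/mol reaction energy in electronic energy between the minima at the two ends of the path at B3LYP/def2-SVP//B3LYP-D3(BJ)/def2-SVP in the gas phase.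

B: And the two others?

A: Next comes a 70.4 kcal/mol reaction energy in electronic energy between the minima at the two ends of the path at M06-2X/def2-TZVP//B3LYP-D3(BJ)/def2-SVP in the gas phase. The fourth value is a 69.0 kcal/mol reaction energy in electronic energy between the minima at the two ends of the path at ωB97M-V/def2-TZVP//B3LYP-D3(BJ)/def2-SVP in the gas phase.

B: Now the shifts of the barrier against the geometry's own level. What does the dispersion term do?

A: According to the calculation, at B3LYP-D3(BJ)/def2-SVP, in electronic energy, the D3(BJ) dispersion term moves the barrier, counted from the minimum at the reactant end of the path, by 0.0 kcal/mol, which counts as about the same.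

B: And the next level?

A: Here, in electronic energy in the gas phase, the change from B3LYP-D3(BJ)/def2-SVP to M06-2X/def2-TZVP//B3LYP-D3(BJ)/def2-SVP lowers the barrier, counted from the minimum at the reactant end of the path, by 1.1 kcal/mol.

B: That leaves one.

A: For it, in electronic energy in the gas phase, the change from B3LYP-D3(BJ)/def2-SVP to ωB97M-V/def2-TZVP//B3LYP-D3(BJ)/def2-SVP lowers the barrier, counted from the minimum at the reactant end of the path, by 2.2 kcal/mol.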